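Two changes go on the board, in `COC(OC)[C:8]#[C:7][CH2:3][N+:1](C)(C)[O-:6]>>COC(OC)[C:8](=[C:7]=[CH2:3])[O:6][N:1](C)C`: C8-O6 forms and C3-N1 breaks. As drawn, from left to right, this step is a [2,3] shift of propargylamine N-oxides to O-allenyl hydroxylamines.

Let us read the left side. N1 carries two methyl groups, the methylene C3 and O6, with a formal positive charge on N1 and a formal negative one on O6. C3 is joined to C7, C7 is triply bonded to C8, and C8 holds the carbon with the two methoxy groups. On the right, O6 bridges N1 and C8, and the formal charges are gone. C8-C7 is drawn double there, and C7-C3 gains double-bond character.

What do we mean when we say "the barrier" of this saddle point? How high is it, and how far does that number travel when we change the kind of energy, the level and the medium?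

We need a convention before any number. Here the level is ωB97M-V/def2-TZVP//B3LYP-D3(BJ)/def2-SVP in the gas phase, energies are told in electronic energy and a barrier is measured from the reactant at its lowest located minimum, save where something else is named. Our saddle point lies at a 21.7 kcal/mol barrier at ωB97M-V/def2-TZVP//B3LYP-D3(BJ)/def2-SVP in the gas phase, in electronic energy, above the reactant at its lowest located minimum.

Now we walk through the kinds of energy. Zero-point energy enters next, and we write down a 20.1 kcal/mol barrier at ωB97M-V/def2-TZVP//B3LYP-D3(BJ)/def2-SVP in the gas phase, in electronic energy with zero-point energy, above the reactant at its lowest located minimum. Enthalpy brings a 20.0 kcal/mol barrier at ωB97M-V/def2-TZVP//B3LYP-D3(BJ)/def2-SVP in the gas phase, in enthalpy, above the reactant at its lowest located minimum.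

The free energy of activation is the difference in Gibbs free energy between the saddle point and the reactant, the quantity that enters a rate through transition state theory. Here we note a 21.2 kcal/mol barrier at ωB97M-V/def2-TZVP//B3LYP-D3(BJ)/def2-SVP in the gas phase, in free energy (harmonic, 1 atm), above the reactant at its lowest located minimum. Treating the low modes after Grimme brings us to a 20.6 kcal/mol barrier at ωB97M-V/def2-TZVP//B3LYP-D3(BJ)/def2-SVP in the gas phase, in free energy (low modes after Grimme, 1 atm), above the reactant at its lowest located minimum. The other standard state gives a 21.2 kcal/mol barrier at ωB97M-V/def2-TZVP//B3LYP-D3(BJ)/def2-SVP in the gas phase, in free energy (harmonic, 1 M), above the reactant at its lowest located minimum. With both changes in place, the board shows a 20.6 kcal/mol barrier at ωB97M-V/def2-TZVP//B3LYP-D3(BJ)/def2-SVP in the gas phase, in free energy (low modes after Grimme, 1 M), above the reactant at its lowest located minimum.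

We can walk the same way at the method that made the geometries. At B3LYP-D3(BJ)/def2-SVP in the gas phase, electronic energy with zero-point energy in place of electronic energy lowers the barrier, counted from the reactant at its lowest located minimum, by 1.6 kcal/mol. At B3LYP-D3(BJ)/def2-SVP in the gas phase, enthalpy in place of electronic energy lowers the barrier, counted from the reactant at its lowest located minimum, by 1.7 kcal/mol. At B3LYP-D3(BJ)/def2-SVP in the gas phase, free energy (harmonic, 1 atm) in place of electronic energy moves the barrier, counted from the reactant at its lowest located minimum, by 0.5 kcal/mol: the two values count as about the same. At B3LYP-D3(BJ)/def2-SVP in the gas phase, free energy (low modes after Grimme, 1 atm) in place of electronic energy lowers the barrier, counted from the reactant at its lowest located minimum, by 1.1 kcal/mol.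

Next we hold the structures still and swap the method. Keeping the structures of the saddle point and of the minima on both sides as B3LYP-D3(BJ)/def2-SVP gave them, the barrier in electronic energy above the reactant at its lowest located minimum in the gas phase is 12.2 kcal/mol at B3LYP-D3(BJ)/def2-SVP, 20.7 kcal/mol at M06-2X/6-31G(d), 24.1 kcal/mol at M06-2X/def2-TZVP, 14.9 kcal/mol at PBE0-D3(BJ)/def2-SVP and 21.7 kcal/mol at ωB97M-V/def2-TZVP. Let us write each against the method of the geometries. With B3LYP-D3(BJ)/def2-SVP as the reference, PBE0-D3(BJ)/def2-SVP//B3LYP-D3(BJ)/def2-SVP gives a barrier, counted from the reactant at its lowest located minimum, that is 2.7 kcal/mol higher, in electronic energy in the gas phase. With B3LYP-D3(BJ)/def2-SVP as the reference, M06-2X/6-31G(d)//B3LYP-D3(BJ)/def2-SVP gives a barrier, counted from the reactant at its lowest located minimum, that is 8.5 kcal/mol higher, in electronic energy in the gas phase. With B3LYP-D3(BJ)/def2-SVP as the reference, M06-2X/def2-TZVP//B3LYP-D3(BJ)/def2-SVP gives a barrier, counted from the reactant at its lowest located minimum, that is 11.9 kcal/mol higher, in electronic energy in the gas phase.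

Last comes the medium, with two continuum models for each of two solvents. At B3LYP-D3(BJ)/def2-SVP, in electronic energy, the SMD (solvation model based on density) continuum model of toluene in place of the gas phase raises the barrier, counted from the reactant at its lowest located minimum, by 1.5 kcal/mol. At B3LYP-D3(BJ)/def2-SVP, in electronic energy, a conductor-like polarizable continuum model of toluene in place of the gas phase raises the barrier, counted from the reactant at its lowest located minimum, by 2.2 kcal/mol. At B3LYP-D3(BJ)/def2-SVP, in electronic energy, the SMD (solvation model based on density) continuum model of acetonitrile in place of the gas phase raises the barrier, counted from the reactant at its lowest located minimum, by 2.5 kcal/mol. At B3LYP-D3(BJ)/def2-SVP, in electronic energy, a conductor-like polarizable continuum model of acetonitrile in place of the gas phase raises the barrier, counted from the reactant at its lowest located minimum, by 3.7 kcal/mol.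

Where does the step lead? The path ends with a -17.7 kcal/mol reaction energy at ωB97M-V/def2-TZVP//B3LYP-D3(BJ)/def2-SVP in the gas phase, in electronic energy, between the minima at the two ends of the path. The method of the geometries shows a -24.4 kcal/mol reaction energy at B3LYP-D3(BJ)/def2-SVP in the gas phase, in electronic energy, between the minima at the two ends of the path.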